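`C[C@H]1Cc2nc(Nc3cccc(Cl)c3)ncc2[C:3](=[O:2])C1.[RuH:5]<-1<-2<-3<-4<-5<-6(<-[c]7([cH]5[cH]4[c]3([cH]1[cH]27)C)C(C)C)[O]CC[NH:6]6C`

You asked what actually moves here, and the frame that stays the same on both sides comes first: the pyrimidine with its chloroanilino group remains fused to the six-membered carbon ring with its methyl group, and Ru5 keeps both of its ligands.

Here is the whole step: `C[C@H]1Cc2nc(Nc3cccc(Cl)c3)ncc2[C:3](=[O:2])C1.[RuH:5]<-1<-2<-3<-4<-5<-6(<-[c]7([cH]5[cH]4[c]3([cH]1[cH]27)C)C(C)C)[O]CC[NH:6]6C>>C[C@H]1Cc2nc(Nc3cccc(Cl)c3)ncc2[C@H:3]([OH:2])C1.[Ru:5]<-1<-2<-3<-4<-56([N:6](C)CC[O]6)<-[c]6([cH]1[cH]2[c]3([cH]4[cH]56)C(C)C)C`

The coordinates and energies were produced by OrbMol v2 (a neural network potential). Read the metal first. The ligands on Ru5 at the start include cymene and an amino alkoxide. Ru5 also holds H5, and N6, the amine nitrogen, carries H6 and a methyl group; together with the alkoxide oxygen, N6 forms a five-membered ring on the metal. The partner is a ketone: C3 sits in the six-membered carbon ring, bonded to O2 and to the fused pyrimidine. What happens here is the reduction of a carbonyl group by a ruthenium hydride and the amine bound beside it. As the drawing has it, C3-H5 and O2-H6 form while Ru5-H5 and N6-H6 break. On the right of the drawing the ketone has become a secondary alcohol with a stereocentre at C3, and the amine on Ru5 has become an amido group.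

The drawing leaves some questions open. Do the two molecules stay in contact at the ends of the step? At the start and at the end the two drawn molecules form a single complex. How do the partners meet? In the arrangement computed, the aromatic ring on C3 faces the ring ligand of Ru5.

Now the shape at the three points. No bond lengths are given for the start and the end, as too few were checked. At the top of the barrier C3-H5 is 1.22 Å, while at the top of the barrier Ru5-H5 measures 1.99 Å. O2-H6 is 1.43 Å at the top of the barrier, and at the top of the barrier N6-H6 stands at 1.12 Å. At the top of the barrier O2-C3 is 1.33 Å, and at the top of the barrier Ru5-N6 stands at 2.12 Å. At the top of the barrier the angle Ru5-H5-C3 comes to 153°, while at the top of the barrier the angle N6-H6-O2 comes to 172°.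

Do the two hydrogens cross in one event? The hydride still bridges metal and carbon at the transition state, nearer to carbon, while the proton is on the move. A stop on the way, at an ion pair in which only the hydride has moved, is not ruled out by this method, and it would mean a second saddle point.

Now the energies. OrbMol v2 approximates ωB97M-V/def2-TZVPD; a small network trained at this level on like steps corrected its electronic energies. Electronic energies include no zero-point energy, while a hydrogen moves in this step. Barriers are counted from the first minimum, in gas-phase electronic energy. The step takes a climb of 18.9 kcal/mol to the saddle point. The barrier is counted from a single arrangement and conformer of the partners, and a lower one may exist. The end lies 4.3 kcal/mol above the start, which leaves an activation barrier of 14.6 kcal/mol for the way back.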